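The forecaster saw only the structures, the bonds that change, the level, the medium and the question; it saw no number of the calculation. The reaction before it is `O=C1CC[N+:6](=[CH2:3])[N-:1]1.CC(=O)N[CH:8]=[CH2:7]>>CC(=O)N[C@H:8]1[CH2:3][N:6]2CCC(=O)[N:1]2[CH2:7]1`. The step drawn here, read from left to right, is a 1,3-dipolar cycloaddition of an azomethine imine to an alkene. Partner A is `[CH2:3]=[N+:6]1CCC(=O)[N-:1]1`, which bears N1, C3 and N6, and partner B is `[CH2:7]=[CH:8]NC(C)=O`, which bears C7 and C8. In partner A, C3 is a methylene carbon double-bonded to N6, which carries the formal positive charge, while N1 carries the formal negative charge and stands in the ring next to the carbonyl carbon. In partner B, C8 bears the acetamido nitrogen and is double-bonded to the terminal carbon C7. Two bonds form, C3-C8 and N1-C7, and they join the two ends of partner A to the two alkene carbons of partner B. C3-N6 and C8-C7 each drop to a single bond.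

The forecaster reasoned, mistakenly, that C8 could shed electron density into the acetamido nitrogen, which is in fact a π donor to the alkene. On the forecaster's premise, C3-C8 should stay long at the transition state, and N1-C7 to the unsubstituted end should be the shorter bond. The forecaster argued that the ring and the carbonyl group would stabilise partner A; it also assumed that partner B would be only weakly polarised in the orientation drawn. From both points the forecaster inferred a figure for the barrier. The forecaster concluded that the transition state would be early, since both bonds should remain stretched relative to the product and the reactants should be only mildly deformed.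

In the calculation, the path runs in one stage, through a saddle point of exo shape. Among the frontier orbitals, the gap from the HOMO of partner A to the LUMO of partner B at B3LYP-D3(BJ)/def2-SVP, 5.9 eV, is larger than the gap from the HOMO of partner B to the LUMO of partner A at B3LYP-D3(BJ)/def2-SVP, 4.6 eV. How high is the saddle point? Here the level is ωB97M-V/def2-TZVP//B3LYP-D3(BJ)/def2-SVP in the gas phase, energies are told in electronic energy and a barrier is measured from the separated molecules, save where something else is named. The barrier in electronic energy above the separated molecules in the gas phase, always with the saddle point and the minima on both sides as optimised at B3LYP-D3(BJ)/def2-SVP, comes to 8.2 kcal/mol at B3LYP-D3(BJ)/def2-SVP, 15.7 kcal/mol at B3LYP/6-31G(d), 12.5 kcal/mol at M06-2X/def2-TZVP, 6.3 kcal/mol at PBE0-D3(BJ)/def2-SVP and 11.6 kcal/mol at ωB97M-V/def2-TZVP. The blind forecast of 16.0 kcal/mol for the barrier in electronic energy above the separated molecules at ωB97M-V/def2-TZVP//B3LYP-D3(BJ)/def2-SVP in the gas phase came out 4.4 kcal/mol too high. The whole step carries a -42.5 kcal/mol reaction energy in electronic energy between the separate, relaxed molecules of the two sides at ωB97M-V/def2-TZVP//B3LYP-D3(BJ)/def2-SVP in the gas phase.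

Now the two new bonds, one at a time. On the side of C3, the optimised saddle point has a C3-C8 distance of 2.13 Å at the transition state; the forecast of 2.45 Å for C3-C8 came out 0.32 Å too long. The other new bond shows an N1-C7 distance of 2.16 Å; the forecast of 2.05 Å for N1-C7 came out 0.11 Å too short, which counts as a hit. The closed ring of the product carries a C3-C8 distance of 1.55 Å at the product end of the path and an N1-C7 distance of 1.44 Å.

Distances alone leave open how far each bond has come, and bond orders address that question. Bond orders are Wiberg bond orders in the IAO basis and charges are IAO charges, at B3LYP-D3(BJ)/def2-SVP. For the new bonds, the bond order of C3-C8 at the transition state, 0.42, is larger than that of N1-C7, 0.36. Among the bonds already present in the partners, the saddle point has a bond order of 1.34 for C3-N6 at the transition state and a bond order of 1.45 for C8-C7. Measured along the whole path, C3-C8 has made 43% of its change in bond order, and N1-C7 has made 37% of its change in bond order. On average the two forming bonds stand at 40% of their change in bond order. The blind forecast that the transition state would be early does not hold: the transition state is central.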